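`[BH3-:3][NH3+:7].COC(C[C:9](C)=[O:8])OC`

The carbonyl carbon C9 carries a methyl group and a methylene group, and that methylene group is bonded in turn to a carbon bearing two methoxy groups, a dimethyl acetal. The carbonyl oxygen O8 is bonded to C9 alone. In the other molecule, boron B3 carries three hydrogens, H3 among them, and nitrogen N7 carries three hydrogens, H7 among them; B3 and N7 are bonded to each other, with a negative formal charge on boron and a positive one on nitrogen. The step as drawn is `[BH3-:3][NH3+:7].COC(C[C:9](C)=[O:8])OC>>[BH2:3][NH2:7].COC(C[C@H:9](C)[OH:8])OC`. The step drawn here, read from left to right, is a transfer of two hydrogens from an amine borane to a carbonyl group. Here `[BH3-:3][NH3+:7]` is ammonia borane, and `COC(C[C:9](C)=[O:8])OC` is a ketone that also holds the acetal carbon. The carbonyl group is the one double bond drawn in either reactant. Two bonds to hydrogen form and two break. On the boron side, B3-H3 breaks and H3-C9 forms, which takes H3 from boron to carbon. On the nitrogen side, H7-N7 breaks and H7-O8 forms, which takes H7 from nitrogen to oxygen. C9-O8 drops to a single bond. The bond B3-N7 is drawn single on both sides of the reaction. The methyl group, the methylene group and the acetal carbon with its two methoxy groups keep all their bonds. The product `[BH2:3][NH2:7]` is drawn with no formal charges. The product `COC(C[C@H:9](C)[OH:8])OC` is an alcohol with new bonds at C9 to H3 and at O8 to H7; C9 now bears four different substituents and is drawn with one defined configuration. Gas phase, electronic energies, barriers from the complex of the two partners; the geometries come from B3LYP-D3(BJ)/def2-SVP. The two molecules first bind to a complex that lies 13.8 kcal/mol below them at B3LYP-D3(BJ)/def2-SVP; from the separated molecules the saddle point stands at 1.0 kcal/mol: the barriers here count from the complex, where the climb starts. Keep basis-set superposition in mind: with a double-zeta basis, partners that sit close use each other's basis functions, so the complex and the saddle point both come out a few kcal/mol too low relative to the separated molecules. 14.8 kcal/mol at B3LYP-D3(BJ)/def2-SVP, 15.7 kcal/mol at B3LYP-D3(BJ)/def2-TZVP: this step's barrier moves by +0.9 kcal/mol between the two. Over 155 steps of the class, computed alike, that change has a median of +1.4 kcal/mol; its middle eight tenths run from +0.7 kcal/mol to +1.9 kcal/mol: this step lies inside that span. In eight of ten or more of these steps the class's median, added to the barrier at B3LYP-D3(BJ)/def2-SVP, gave the barrier at B3LYP-D3(BJ)/def2-TZVP to within 0.7 kcal/mol: on a next step of the class computed alike allow for that much. For this step the sum is 16.2 kcal/mol and the barrier at B3LYP-D3(BJ)/def2-TZVP 15.7 kcal/mol: 0.5 kcal/mol apart, within the allowance; taken as it is, the barrier at B3LYP-D3(BJ)/def2-SVP misses that at B3LYP-D3(BJ)/def2-TZVP by 0.9 kcal/mol; this step is one of the 155 steps counted.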